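Two bonds are at issue in `C1CC[C@H](c2n1c(=O)c(c(n2)C(NCc1ccc(F)cc1)=O)O)[N:9](C)C.C[CH2:6][Br:1]>>[CH2:6]([N+:9](C)(C)[C@H]1c2nc(c(O)c(n2CCC1)=O)C(=O)NCc1ccc(F)cc1)C.[Br-:1]`: N9-C6 forms and C6-Br1 breaks. The step is an SN2 attack on an alkyl halide by a tertiary amine. N9 is the amine nitrogen of the substrate; it carries two methyl groups and one ring carbon, a stereocentre. The ring bearing this amine is six-membered. C6 is the methylene carbon of the bromoethane, bonded to one methyl group and to Br1. The hydroxyl group, the ring carbonyl and the fluorobenzyl amide all stand on the second six-membered ring, and none of them is bonded to a reacting atom. Both reactants are drawn neutral, whereas in the products N9 has a formal positive charge and Br1 stands as bromide.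

In what comes next, GFN2-xTB yielded charges and Wiberg bond orders. Several questions are open. How long are the two changing bonds at the saddle point? What bond order does each have there? Which partner gives electrons? And how high does the barrier lie?

The reactant side provides the first reference, with a C6-Br1 distance of 1.96 Å at the start of the path. The product side provides the second, where the computed structure has N9-C6 of length 1.53 Å in the path's last minimum. Between these two pictures, the saddle point shows N9-C6 of length 2.01 Å and C6-Br1 at 2.55 Å at the saddle. Its bonding consists of N9-C6 with a bond order of 0.34 and C6-Br1 with a bond order of 0.52. As for the electrons, the substrate has given up charge at the saddle point, and the bromoethane has taken up charge at the saddle point.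

That leaves the height of the step. OrbMol v2 (a neural network potential) provided the energies and geometries. Here, energies are gas-phase electronic energy, measured from the complex of the two partners, if nothing else is said. The calculation gives this step a 31.6 kcal/mol barrier. The path began from one initial conformer. The potential was trained to match ωB97M-V in def2-TZVPD.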